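Question: how high is the barrier of the ring closure `CC[C:3]#[N+:9][CH2-:7].C[C:8]([N+](=O)[O-])=[CH2:5]>>CC[C:3]1=[N:9][CH2:7][C@:8](C)([N+](=O)[O-])[CH2:5]1`, and which numbers can carry that name?

Start with the groups as drawn. In `CC[C:3]#[N+:9][CH2-:7]` the atom C3 bears an ethyl group and is joined by a triple bond to the positively charged N9, which holds the negatively charged methylene C7. In `C[C:8]([N+](=O)[O-])=[CH2:5]` the atom C8 bears a methyl group and a nitro group, while C5 is an unsubstituted methylene end. C3-C5 forms and C7-C8 forms, so a ring closes. The product `CCC1=NC[C@](C)([N+](=O)[O-])C1` contains a five-membered ring.

The forecaster reasoned that the ylide is a very reactive dipole and that its partner carries a strongly polarising nitro group, so the barrier should be low. It expected some extra cost where C7 joins the carbon that carries the nitro group, since a Michael-type attack would go to C5. It also expected a distortion cost at C8, which would become a quaternary centre. For the reaction energy the forecaster argued that two pi bonds would be traded for two sigma bonds and that the charge separation would vanish. The loss of conjugation between the nitro group and the alkene should give a partial offset, the forecaster thought.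

Now an energy is needed, and its convention comes with it: unless something else is named, an energy here is an electronic energy at ωB97M-V/def2-TZVP on geometries from B3LYP-D3(BJ)/def2-SVP in the gas phase, and a barrier is counted from the separated molecules. At the saddle point the calculation gives a -1.7 kcal/mol barrier in electronic energy above the separated molecules at ωB97M-V/def2-TZVP//B3LYP-D3(BJ)/def2-SVP in the gas phase. The blind forecast of 9.0 kcal/mol for the barrier in electronic energy above the separated molecules at ωB97M-V/def2-TZVP//B3LYP-D3(BJ)/def2-SVP in the gas phase was 10.7 kcal/mol too high. On the product side, the blind forecast of -56.0 kcal/mol for the reaction energy in electronic energy between the separate, relaxed molecules of the two sides at ωB97M-V/def2-TZVP//B3LYP-D3(BJ)/def2-SVP in the gas phase was 24.0 kcal/mol too high.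

The kind of energy comes next. With vibrations included the calculation finds a -0.5 kcal/mol barrier in electronic energy with zero-point energy above the separated molecules at ωB97M-V/def2-TZVP//B3LYP-D3(BJ)/def2-SVP in the gas phase, and then a -0.8 kcal/mol barrier in enthalpy above the separated molecules at ωB97M-V/def2-TZVP//B3LYP-D3(BJ)/def2-SVP in the gas phase. The same saddle point shows an 11.6 kcal/mol barrier in free energy (harmonic, 1 atm) above the separated molecules at ωB97M-V/def2-TZVP//B3LYP-D3(BJ)/def2-SVP in the gas phase. The treatment after Grimme places each vibration's entropy between that of a harmonic oscillator and that of a free rotor, closer to the rotor the softer the vibration, while zero-point energy and enthalpy stay harmonic. It yields a 12.3 kcal/mol barrier in free energy (low modes after Grimme, 1 atm) above the separated molecules at ωB97M-V/def2-TZVP//B3LYP-D3(BJ)/def2-SVP in the gas phase. With the other standard state this becomes a 10.4 kcal/mol barrier in free energy (low modes after Grimme, 1 M) above the separated molecules at ωB97M-V/def2-TZVP//B3LYP-D3(BJ)/def2-SVP in the gas phase.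

Then the level of theory: with the saddle point and the minima on both sides kept as optimised at B3LYP-D3(BJ)/def2-SVP, the barrier in electronic energy above the separated molecules in the gas phase comes to -5.7 kcal/mol at B3LYP-D3(BJ)/def2-SVP, -2.4 kcal/mol at M06-2X/def2-TZVP, -4.7 kcal/mol at PBE0-D3(BJ)/def2-TZVP, -3.1 kcal/mol at ωB97X-D/def2-SVP and -1.7 kcal/mol at ωB97M-V/def2-TZVP. Against the geometry's own level, in electronic energy in the gas phase, the change from B3LYP-D3(BJ)/def2-SVP to M06-2X/def2-TZVP//B3LYP-D3(BJ)/def2-SVP raises the barrier, counted from the separated molecules, by 3.3 kcal/mol. Likewise, in electronic energy in the gas phase, the change from B3LYP-D3(BJ)/def2-SVP to PBE0-D3(BJ)/def2-TZVP//B3LYP-D3(BJ)/def2-SVP moves the barrier, counted from the separated molecules, by 0.9 kcal/mol, which counts as about the same. As for the medium, going from the gas phase to the SMD (solvation model based on density) continuum model of acetonitrile at B3LYP-D3(BJ)/def2-SVP, in electronic energy, moves the barrier, counted from the separated molecules, by 0.1 kcal/mol, which counts as about the same, and going from the gas phase to the SMD (solvation model based on density) continuum model of toluene at B3LYP-D3(BJ)/def2-SVP, in electronic energy, moves the barrier, counted from the separated molecules, by 0.5 kcal/mol, which counts as about the same.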